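Student: What happens in `c1csc([C:1]#[N+:4][O-:8])c1.CC(=O)[C:5]#[CH:6]>>CC(=O)[c:5]1[o:8][n:4][c:1](-c2cccs2)[cH:6]1`, and how high is the climb?

Tutor: Begin with the bonds. C1-C6 forms and O8-C5 forms, and no bond on the drawing breaks. Look at what those four atoms carry. C1 bears the thiophene ring and stands in a triple bond to N4, which has a formal plus charge and is joined to O8, which has a formal minus charge. C5 and C6 share a triple bond; C5 bears the acetyl group and C6 bears a hydrogen. The product on the right holds a new five-membered ring that bears both groups.

As drawn, from left to right, this step is a 1,3-dipolar cycloaddition of a nitrile oxide to an alkyne.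

Partner A is `[O-:8][N+:4]#[C:1]c1cccs1`, which bears C1, N4 and O8, and partner B is `[CH:6]#[C:5]C(C)=O`, which bears C5 and C6.

That leaves several open questions. Do the two new bonds grow in one stage or in two? How far has each come at the saddle point? Which partner gives electrons, and what does it cost to bend each one into shape? How high is the barrier, and where does the step end?

Take the path itself. Along the path the bonds change in one stage. The saddle point, with a single imaginary frequency of 422i cm-1, has C1-C6 at 2.15 Å and O8-C5 at 2.42 Å at the transition state. At the other end stand C1-C6 at 1.43 Å at the product end of the path and O8-C5 at 1.35 Å.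

Now the bond orders: charges are IAO charges and bond orders are Wiberg bond orders in the IAO basis, at B3LYP-D3(BJ)/def2-SVP. The two forming bonds reach C1-C6 with a bond order of 0.29 at the transition state and O8-C5 with a bond order of 0.16. Along the path O8-C5 lags behind C1-C6. On average the two forming bonds stand at 19% of their change in bond order at the transition state, and the transition state is early.

Now the electrons. Between the frontier orbitals of the two partners, the gap from the HOMO of partner A to the LUMO of partner B at B3LYP-D3(BJ)/def2-SVP, 4.5 eV, is smaller than the gap from the HOMO of partner B to the LUMO of partner A at B3LYP-D3(BJ)/def2-SVP, 5.7 eV.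

The cost of bending brings in energies: the level is ωB97M-V/def2-TZVP//B3LYP-D3(BJ)/def2-SVP in the gas phase, the energies are given in free energy (harmonic, 1 atm) and a barrier is counted from the complex of the two partners, unless something else is named. The 15.6 kcal/mol of electronic energy to distort partner A, the 4.9 kcal/mol of electronic energy to distort partner B and the electronic interaction energy of -13.4 kcal/mol between them add up to the barrier of 7.1 kcal/mol in electronic energy above the separated molecules at B3LYP-D3(BJ)/def2-SVP in the gas phase.

In the calculation the climb to the saddle point is a 19.1 kcal/mol barrier in free energy (harmonic, 1 atm) above the complex of the two partners at ωB97M-V/def2-TZVP//B3LYP-D3(BJ)/def2-SVP in the gas phase. The step ends with a reaction energy of -74.6 kcal/mol in free energy (harmonic, 1 atm) between the minima at the two ends of the path at ωB97M-V/def2-TZVP//B3LYP-D3(BJ)/def2-SVP in the gas phase.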